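`[H]/N=[C:9](\[N:1]=[C:6](/C)O)[O:8]C`

The ring of four atoms in which the bonds change, C6, N1, C9 and O8 at the saddle point, belongs to this reaction: `[H]/N=[C:9](\[N:1]=[C:6](/C)O)[O:8]C>>C[O:8][C:6](C)(O)[N:1]=[C:9]=N`. A carbon-oxygen bond forms, a carbon-oxygen bond breaks, a carbon-nitrogen single bond becomes a double bond and a carbon-nitrogen double bond becomes a single bond: this pattern the step shares with the other members of its class, steps that start from one molecule, all from a public data set, all recomputed at one level. Of a structure only the changing bonds, and which of them have an atom in common, decide on membership; 9 non-hydrogen atoms is the largest member's size.

What is the reactant? It is an open chain in which N1 links C9 and C6, by a single bond to C9 and a double bond to C6. C9 carries the methoxy group through O8, and it has a double bond to an imino nitrogen that bears one hydrogen. C6 carries a methyl group and a hydroxyl group. Reactant and product hold the same atoms, and no atom in either bears a formal charge.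

Which bonds change? C6-O8 forms and C9-O8 breaks, which places the methoxy group on C6. In the same step C6-N1 drops to a single bond and C9-N1 rises to a double bond.

What is new in the product? C6 now bears four single bonds, to the methoxy oxygen, the methyl group, the hydroxyl group and N1. C9 bears two double bonds, to N1 and to the imino nitrogen.

Both barriers count from the minimum at the reactant end of the path, at B3LYP-D3(BJ)/def2-SVP in the gas phase, with geometries and harmonic frequencies of that level; in this class one molecule passes through the saddle point. At absolute zero the vibrations still hold energy, the zero-point energy; its change up to the saddle point corrects the electronic barrier. With zero-point energy the barrier of this step reads 46.3 kcal/mol, in electronic energy 48.6 kcal/mol: they differ by the correction, -2.3 kcal/mol. -2.2 kcal/mol is the median correction over 66 of the class's steps, and -2.8 kcal/mol to -1.3 kcal/mol holds four in five of them; the step told here lies inside that range. With 2.2 kcal/mol taken off, the electronic barrier met the barrier with zero-point energy within 0.9 kcal/mol in at least four of five counted steps; the same serves for a further step of the class. Checked on this step itself: 46.4 kcal/mol from the rule, 46.3 kcal/mol from the calculation, a distance of 0.1 kcal/mol, inside the margin.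

How often such an estimate holds was counted on some computed cases of the class; for further cases it may hold less often.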